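What can be read off the drawings before any energy is asked for? In `O=[C:9]=[C:4](Cl)Cl` the carbon C4 bears two chlorine atoms and is doubly bonded to C9, which in turn carries the oxygen. In `[CH:7]1=[CH:2]C1` the carbons C2 and C7 share the double bond of a three-membered ring, and a methylene group joins them. The product `O=[C:9]1[C@H:2]2C[C@H:7]2[C:4]1(Cl)Cl` shows what has to happen: C4-C7 forms and C9-C2 forms. A four-membered ring is thus closed onto the three-membered one.

How high should the climb be? The forecaster reasoned that the two chlorines would make the cumulated system more electrophilic and so bring the barrier down. It reasoned that the ring alkene would give up much of its distortion on turning into a single bond, and that this would ease the climb further. A low barrier was therefore expected. For the reaction energy the forecaster argued that two new sigma bonds paid for by two pi bonds should already release energy, and that the opening of the ring double bond should add to it.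

Which convention do the energies follow? One has to be fixed: what follows is electronic energy at ωB97M-V/def2-TZVP on geometries from B3LYP-D3(BJ)/def2-SVP in the gas phase wherever nothing else is named, with each barrier counted from the separated molecules. For the bare climb the calculation finds a barrier of 19.0 kcal/mol in electronic energy above the separated molecules at ωB97M-V/def2-TZVP//B3LYP-D3(BJ)/def2-SVP in the gas phase. Against that number, the blind forecast of 10.0 kcal/mol for the barrier in electronic energy above the separated molecules at ωB97M-V/def2-TZVP//B3LYP-D3(BJ)/def2-SVP in the gas phase lies 9.0 kcal/mol under the calculated value. For the energy between the two sides, the blind forecast of -50.0 kcal/mol for the reaction energy in electronic energy between the separate, relaxed molecules of the two sides at ωB97M-V/def2-TZVP//B3LYP-D3(BJ)/def2-SVP in the gas phase lies 18.1 kcal/mol over the calculated value.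

What becomes of the climb when the kind of energy is changed? With the vibrations at rest counted in, going from electronic energy to electronic energy with zero-point energy at B3LYP-D3(BJ)/def2-SVP in the gas phase moves the barrier, counted from the separated molecules, by 0.7 kcal/mol, which counts as about the same. One kind further on, going from electronic energy to enthalpy at B3LYP-D3(BJ)/def2-SVP in the gas phase moves the barrier, counted from the separated molecules, by 0.1 kcal/mol, which counts as about the same. The free energy of activation is the free energy of the saddle point minus that of the starting molecules, with thermal and entropic terms included at a stated temperature and standard state. At that stage going from electronic energy to free energy (harmonic, 1 atm) at B3LYP-D3(BJ)/def2-SVP in the gas phase raises the barrier, counted from the separated molecules, by 12.0 kcal/mol. With the low modes treated otherwise, the result is a barrier of 31.4 kcal/mol in free energy (low modes after Grimme, 1 atm) above the separated molecules at ωB97M-V/def2-TZVP//B3LYP-D3(BJ)/def2-SVP in the gas phase. With the other standard state it is a barrier of 29.5 kcal/mol in free energy (low modes after Grimme, 1 M) above the separated molecules at ωB97M-V/def2-TZVP//B3LYP-D3(BJ)/def2-SVP in the gas phase.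

What do other levels say of the same geometries? Side by side, with the saddle point and the minima on both sides kept as optimised at B3LYP-D3(BJ)/def2-SVP, the barrier in electronic energy above the separated molecules in the gas phase comes to 13.5 kcal/mol at B3LYP-D3(BJ)/def2-SVP, 17.0 kcal/mol at M06-2X/def2-SVP, 12.6 kcal/mol at PBE0-D3(BJ)/def2-TZVP and 19.0 kcal/mol at ωB97M-V/def2-TZVP. And what does a surrounding medium do? In the first continuum, going from the gas phase to a conductor-like polarizable continuum model of toluene at B3LYP-D3(BJ)/def2-SVP, in electronic energy, lowers the barrier, counted from the separated molecules, by 1.9 kcal/mol. In the second, going from the gas phase to a conductor-like polarizable continuum model of acetonitrile at B3LYP-D3(BJ)/def2-SVP, in electronic energy, lowers the barrier, counted from the separated molecules, by 3.7 kcal/mol.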